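The reaction as drawn, `CC[C@H:4]([C:2](C)=[O:8])[Si:9](C)(C)C>>CC/[CH:4]=[C:2](\C)[O:8][Si:9](C)(C)C`, starts from a ketone with a trimethylsilyl group on the carbon next to the carbonyl. As drawn, from left to right, this step is a 1,3-shift of a silyl group from carbon to oxygen.

I take the left side one atom at a time, the way I would read it off a reaction scheme. C4 carries four groups: a hydrogen, an ethyl group, the silicon Si9 and the carbonyl carbon C2. That makes C4 a stereocentre, and it is drawn with one definite configuration. C2 carries a methyl group, is bonded to C4 and has a double bond to O8. Si9 carries three methyl groups, and its fourth bond goes to C4. O8 is bonded to C2 alone. Silicon and oxygen have no bond between them in the reactant; they are linked through the short chain Si9, C4, C2, O8. The molecule has no ring. Both sides of the arrow hold the same atoms, with nothing added and nothing lost.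

Four bonds are involved. Si9-C4 breaks, and Si9-O8 forms. C4-C2 rises to a double bond, and C2-O8 drops to a single bond.

What is new in the product is the silyl enol ether unit: the trimethylsilyl group now sits on O8, and a carbon-carbon double bond joins C4 and C2. C4 now bears just its hydrogen and its ethyl group besides that double bond, and it is a stereocentre no longer. C2 bears the methyl group and O8. As drawn, the ethyl and methyl groups stand on the same side of the double bond.

B3LYP-D3(BJ)/def2-SVP, gas phase, for energies, geometries and harmonic frequencies alike; in this class one molecule passes through the saddle point, and both barriers count from the reactant at its lowest located minimum. Vibrations keep half a quantum each even at absolute zero: the zero-point energy; its change on the way to the saddle point goes into the barrier. A correction of -1.2 kcal/mol leads from 32.9 kcal/mol in electronic energy to 31.7 kcal/mol with zero-point energy. 135 reactions counted for the class: a median correction of -1.0 kcal/mol, four in five between -1.2 kcal/mol and -0.8 kcal/mol. Taking 1.0 kcal/mol off the electronic barrier of each of these reactions gave the one with zero-point energy to within 0.2 kcal/mol in at least four cases in five: the margin to keep. What the median correction gives here, 31.9 kcal/mol, misses the computed 31.7 kcal/mol by 0.2 kcal/mol: inside the margin.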